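As drawn in `[CH:2]#[N+:6][CH2-:5].COC[CH:8]=[CH2:3]>>COC[C@H:8]1[CH:2]=[N:6][CH2:5][CH2:3]1`, a methoxymethyl group sits on C8 of the alkene, C3 next to it is a terminal methylene, and C2 and C5 of the ylide bear hydrogen alone. The step drawn here, read from left to right, is a 1,3-dipolar cycloaddition of a nitrile ylide to an alkene. The nitrile ylide `[CH:2]#[N+:6][CH2-:5]` is a chain of three heavy atoms: C2 carries one hydrogen and a triple bond to N6, which holds the formal positive charge, and C5, a methylene end, holds the formal negative charge. The alkene `[CH2:3]=[CH:8]COC` has its double bond between C8 and C3. Two bonds form, C2-C8 and C5-C3, and C8-C3 drops to a single bond. The triple bond at N6 becomes a carbon-nitrogen double bond in `COC[C@H:8]1[CH:2]=[N:6][CH2:5][CH2:3]1`, a five-membered ring with no formal charge. In that ring C8, bearing the methoxymethyl group, stands next to C2, and C8 is a stereocentre, drawn as one configuration. A solvent model enters by single points alone, on the geometries optimised in the gas phase; all barriers rest on electronic energies from B3LYP-D3(BJ)/def2-SVP; a barrier is counted from the separated molecules. From the gas phase to a conductor-like polarizable continuum model of acetonitrile this step's barrier goes from 4.3 kcal/mol to 6.3 kcal/mol: the change of medium shifts the barrier by +2.0 kcal/mol. With 166 steps of this class counted, eight of ten shifts lie from +0.8 kcal/mol to +2.7 kcal/mol, around a median of +1.8 kcal/mol; this step is one of the counted; it lies within that span. Turning to a further step of this class, to get the barrier in the conductor-like model of acetonitrile, add 1.8 kcal/mol to the one in the gas phase, plus or minus 1.0 kcal/mol (so far does the span reach from its median); that margin is on the change of medium alone; the margin of this class is larger than half of its median shift (1.0 kcal/mol against 1.8 kcal/mol): in eight of ten counted steps the barrier shifts the same way, by +0.8 kcal/mol at one end and +2.7 kcal/mol at the other. For the step at hand, 4.3 kcal/mol plus 1.8 kcal/mol gives 6.1 kcal/mol, while the conductor-like model of acetonitrile gives 6.3 kcal/mol, and that leaves 0.2 kcal/mol, inside the margin; without the 1.8 kcal/mol of the rule the gap is 2.0 kcal/mol.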